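I start from the drawing: `O=c1o[cH:3][cH:4][cH:6][cH:8]1.CS[C:1]#[C:9]C>>CS[C:1]1=[C:9](C)[C@@H:8]2C(=O)O[C@H:3]1[CH:4]=[CH:6]2`. The first thing the forecaster thought was that the lactone ring would be the electron-poor half of the pair, with the sulfur-bearing alkyne as the electron-rich half.

As drawn, from left to right, this step is a Diels-Alder reaction of a 2-pyrone with an alkyne. Partner A is `O=c1[cH:8][cH:6][cH:4][cH:3]o1`, which bears C3, C4, C6 and C8, and partner B is `C[C:9]#[C:1]SC`, which bears C1 and C9.

I read the atoms before going on. C3 is bonded to the ring oxygen and to C4. C8 is bonded to C6 and to the carbonyl carbon. C1 carries the methylthio group. C9 carries the methyl group. Two bonds form: C8-C9 and C3-C1. The new ring runs through C1, C9, C8, C6, C4 and C3. C6-C4 rises to a double bond. C8-C6 and C4-C3 each drop to a single bond. The triple bond C9-C1 ends as a double bond in the product. The lactone bridge stays: the carbonyl carbon and the ring oxygen link C8 to C3 in the product.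

Now the forecaster's reasoning, one end at a time. The forecaster argued that the methylthio group would donate electrons into the triple bond and make C9 the more nucleophilic end. It mistakenly reasoned that C8, next to the carbonyl carbon, would be the more electrophilic end of the ring (that end is in fact C3, next to the ring oxygen). The forecaster concluded that this pairing would give a C8-C9 distance shorter than the C3-C1 distance at the transition state. It judged that the sulfur group on C1 would stretch the C3-C1 contact further.

Then the height of the climb. The forecaster reasoned that an alkyne would be a sluggish partner and that the electronic match would be moderate. It thought the sulfur donation would lower the barrier somewhat.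

Then the shape of the saddle point. The forecaster pictured long forming bonds and a ring still close to flat. It concluded that the transition state would be early.

Now the calculation. The level is ωB97X-D/def2-TZVP//B3LYP-D3(BJ)/def2-SVP in the gas phase and the energies are given in electronic energy, unless something else is named; a barrier is counted from the complex of the two partners. Which pairing of frontier orbitals sits closer? The gap from the HOMO of partner A to the LUMO of partner B at B3LYP-D3(BJ)/def2-SVP, 6.9 eV, is larger than the gap from the HOMO of partner B to the LUMO of partner A at B3LYP-D3(BJ)/def2-SVP, 3.9 eV.

I turn to the path itself. The path runs in one stage. The saddle point has a single imaginary frequency of 451i cm-1. C8-C9 makes up 46% of the stretching of the two forming bonds in the imaginary mode, and C3-C1 makes up 54% of the stretching of the two forming bonds in the imaginary mode.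

I go through the new bonds one at a time. The optimised structure has a C8-C9 distance of 2.29 Å at the transition state. The forecast of 2.15 Å for C8-C9 was 0.14 Å too short, which counts as a hit. The other new bond comes in with a C3-C1 distance of 2.18 Å. The forecast of 2.40 Å for C3-C1 was 0.22 Å too long. The guess that C8-C9 would be shorter than C3-C1 at the transition state did not hold. The product has a C8-C9 distance of 1.53 Å at the product end of the path and a C3-C1 distance of 1.53 Å.

I need a yardstick for the bonds. Charges are IAO charges and bond orders are Wiberg bond orders in the IAO basis, at B3LYP-D3(BJ)/def2-SVP. How far have the new bonds come? The saddle point carries a bond order of 0.29 for C8-C9 at the transition state and a bond order of 0.35 for C3-C1. Around the ring it shows a bond order of 1.45 for C6-C4, a bond order of 1.41 for C8-C6 and a bond order of 1.36 for C4-C3. Partner B contributes a bond order of 2.30 for C9-C1. C8-C9 has covered 30% of the way to its product bond order, and C3-C1 has covered 36% of the way to its product bond order. The two forming bonds have made 33% of their change in bond order on average. The blind forecast that the transition state would be early holds: this is an early transition state.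

Two energies remain. Between the ends of the path stands a reaction energy in electronic energy between the minima at the two ends of the path at ωB97X-D/def2-TZVP//B3LYP-D3(BJ)/def2-SVP in the gas phase that comes to -28.4 kcal/mol. The last question is the height of the climb. The calculation arrives at a barrier in electronic energy above the complex of the two partners at ωB97X-D/def2-TZVP//B3LYP-D3(BJ)/def2-SVP in the gas phase that comes to 31.1 kcal/mol. The blind forecast of 24.0 kcal/mol for the barrier in electronic energy above the complex of the two partners at ωB97X-D/def2-TZVP//B3LYP-D3(BJ)/def2-SVP in the gas phase was 7.1 kcal/mol too low.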